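Here is the step as drawn: `N#Cc1cccc([CH:5]=[O+:7][BH3-:9])c1>>N#Cc1cccc([CH2:5][O:7][BH2:9])c1`. What sits at the reacting atoms on the left? C5 carries one hydrogen and a benzene ring, and on that ring a cyano group stands meta to C5. O7 is double-bonded to C5 and singly bonded to B9, and it bears a formal plus charge. B9 bears a formal minus charge and three hydrogens, one of them H9. The step drawn here, read from left to right, is a hydride shift from boron to carbon in the Lewis adduct of a borane and a carbonyl compound. What is each molecule? On the left you have the aldehyde with borane bound on its oxygen. On the right you have an alkoxyborane: O7 joins a benzyl carbon to a boron that carries two hydrogens. Which bond is new? H9-C5 forms, so C5 on the right is a methylene carbon. Which bond is gone? B9-H9 breaks: H9 passes from B9 to C5. What becomes of the carbonyl group? C5-O7 drops to a single bond. And the formal charges? On the right, neither O7 nor B9 bears one. A reaction energy is the difference between the reactant and the product, each at its lowest located minimum; the comparison is of electronic energies in the gas phase; one set of geometries, optimised at B3LYP-D3(BJ)/def2-SVP, serves both levels. The reaction energy of this step is -33.9 kcal/mol at B3LYP-D3(BJ)/def2-SVP, -33.5 kcal/mol at B3LYP-D3(BJ)/def2-TZVP: the reaction energy shifts by +0.4 kcal/mol. Over 253 counted steps of this class, the shift has its median at +1.1 kcal/mol; +0.3 kcal/mol to +1.5 kcal/mol holds eight of ten; this step, one of those counted, lies inside that span. For a further step of this class, its reaction energy at B3LYP-D3(BJ)/def2-SVP plus 1.1 kcal/mol stands for the one at B3LYP-D3(BJ)/def2-TZVP; 0.8 kcal/mol is the margin, as far as that span reaches from the median; the margin is on the shift between the two levels alone, not on how accurate either level is. For this step the rule yields -33.9 kcal/mol plus 1.1 kcal/mol, that is -32.8 kcal/mol, where B3LYP-D3(BJ)/def2-TZVP gives -33.5 kcal/mol, 0.7 kcal/mol away, inside the margin.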